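Take the step as drawn: `CC(=O)C1([C:5](C)=[O:4])SCC(N(C)C)CS1.[IrH+:7]<-1<-2<-3<-45(<-[c]6([c-]1([c]4([c]2([c]63C)C)C)C)C)<-[NH:3](C)CC[O:1]5>>CC(=O)[C@]1([C@H:5](C)[OH:4])SC[C@@H](N(C)C)CS1.[Ir+:7]<-1<-2<-3<-45(<-[c]6(C)[c-]1([c]4([c]2([c]36C)C)C)C)[O:1]CC[N:3]5C`. Begin at the dimethylamino group on the saturated ring and walk round through a sulfur to the ring carbon that sits between both sulfurs and carries two acetyl groups. The carbonyl of one acetyl group is C5 with O4, and that is the ketone in play. Now cross to the other partner, where H7 sits on Ir7 and H3 sits on N3. N3 also carries a methyl and a two-carbon chain that ends at O1, which sits on Ir7. The ligands of Ir7 at the start include pentamethylcyclopentadienyl and an amino alkoxide. The charges drawn on the metal and on its ring cancel, and the complex is neutral. Both geometries and energies stem from the neural network potential OrbMol v2. At the start and at the end the two drawn molecules make up a single complex. What happens here is the reduction of a carbonyl group by an iridium hydride and the amine bound beside it. By the drawing, C5-H7 and O4-H3 form while Ir7-H7 and N3-H3 break.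

The forecaster had the drawing, the kind of step, the method and a note on the starting form, and no number. It read the methyl-rich ring as a strong donor that, with the alkoxide arm, left H7 hydridic on Ir7. It took H3 on the coordinated amine as acidic enough to hydrogen-bond to O4, and it pictured both hydrogens moving in one concerted, uneven step through a ring of atoms, the hydride leading and the proton following with no intermediate between them. The forecaster judged the ketone unusually electrophilic, for the neighbouring carbon carried two sulfurs and a second acetyl group, all pulling electrons away from C5. It weighed this against the tight space around that quaternary carbon as it neared the methyl-rich ring, and set the remote dimethylamino group aside. From that balance it expected a moderate barrier from a start in which H3 already held O4. It judged the step moderately downhill, with an activated carbonyl traded for new carbon-hydrogen and oxygen-hydrogen bonds and the alcohol staying on the electron-poor metal, though the lost iridium hydride took back part of that gain. It reasoned that a downhill step pointed to an early saddle, with the iridium-hydrogen bond stretched only a little and the new carbon-hydrogen bond still long.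

Here is what the calculation found, taking the hydride first. In the first minimum Ir7-H7 is 1.59 Å, at the transition state 1.82 Å. For Ir7-H7 in the transition structure the guess stood at 1.71 Å, 0.11 Å too short. At the transition state C5-H7 is 1.30 Å, in the second minimum 1.10 Å. The guess for C5-H7 at the saddle point, 1.56 Å, was 0.26 Å too long. At the transition state the angle Ir7-H7-C5 comes to 149°. What of the proton? N3-H3 is 1.02 Å in the first minimum and 1.05 Å in the transition state, and O4-H3 is 0.98 Å in the second minimum. The angle N3-H3-O4 measures 160° in the transition state. No length is given for O4-H3 in the transition state, where the method is less certain. Two other parts of the drawing are worth a look: the ketone and the ring holding Ir7. O4-C5 goes from 1.21 Å through 1.29 Å at the saddle point to 1.42 Å. Ir7-N3 is 2.13 Å at the transition state, against 2.15 Å in the first minimum and 1.97 Å in the second minimum. Ir7-O1 is 2.08 Å in the first minimum, 2.03 Å at the saddle and 1.97 Å in the second minimum.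

Now the energies. OrbMol v2 was fitted to ωB97M-V/def2-TZVPD, and a small network taught at that level on like steps corrected the electronic energies. Electronic energies include no zero-point energy, while a hydrogen moves in this step. Values are gas-phase electronic energy, counted from the first minimum. The step passes through a saddle point 10.1 kcal/mol above the start. A single conformer and arrangement of the partners was followed, and a lower one may exist. On the barrier the forecaster gave 9.0 kcal/mol, which is 1.1 kcal/mol too low. Counted from the start, the final form is 5.3 kcal/mol lower. The guess for the end minus the start, -8.0 kcal/mol, was 2.7 kcal/mol too low.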